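Student: Which bonds change when this cyanate becomes an isocyanate, and how high is the climb?

Tutor: Let us begin with the drawing: `C[Si](C)(C)/[CH:9]=[CH:3]/[C:7](C)(C)[O:6][C:1]#[N:5]>>C[Si](C)(C)[C@@H:9]([CH:3]=[C:7](C)C)[N:5]=[C:1]=[O:6]`. C7 carries two methyl groups and O6. O6 is joined to C1, the carbon of the cyano group, and N5 is the nitrogen of that group. C7 is also bonded to C3, which is doubly bonded to C9, and C9 bears the trimethylsilyl group and one hydrogen. In the product, C9 is bonded to N5, to C3 and to the trimethylsilyl group, and C1 stands between N5 and O6 in the isocyanate group. C7 keeps its two methyl groups. Compare the two sides. N5-C9 forms and O6-C7 breaks. C3-C9 drops to a single bond, C1-N5 drops to a double bond, C7-C3 rises to a double bond, and C1-O6 rises to a double bond. N5, C1, O6, C7, C3 and C9 make up a ring of six atoms in the transition state. As drawn, from left to right, this step is a [3,3]-sigmatropic rearrangement of an allylic cyanate or thiocyanate to an isocyanate or isothiocyanate.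

Before any numbers, consider what the structures alone would suggest. The forecaster reasoned that the isocyanate should lie much lower in energy than the cyanate. It expected the transition state to come early. It reasoned that tertiary C7 could bear partial positive charge as its bond to O6 lengthens. It concluded that the breaking of O6-C7 should run ahead of the forming of N5-C9. It pictured both changes in a single concerted stage with no intermediate. It judged that shifts of this type should be facile, and that the tertiary carbon and the energy released should lower the barrier further.

Now to the calculation. The setting, unless another is named: electronic energy, B3LYP-D3(BJ)/def2-SVP, the gas phase, with a barrier measured from the minimum at the reactant end of the path. The bond orders are of Wiberg's kind, in the IAO basis.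

How high is the top of the path? The calculation gives a 14.3 kcal/mol barrier at ωB97M-V/def2-TZVP//B3LYP-D3(BJ)/def2-SVP in the gas phase, in electronic energy, above the minimum at the reactant end of the path. The profile along the path itself has a 7.9 kcal/mol barrier at B3LYP-D3(BJ)/def2-SVP in the gas phase, in electronic energy, above the minimum at the reactant end of the path. The blind forecast of 22.0 kcal/mol for the barrier in electronic energy above the minimum at the reactant end of the path at B3LYP-D3(BJ)/def2-SVP in the gas phase lies 14.1 kcal/mol over the calculated value.

Where does the transition state lie? The transition state lies at 30% of the stretch of the path in which the bonds change. The blind forecast that the transition state would be early holds: the two forming and breaking bonds have made 38% of their change in bond order at the transition state, on average: by that measure (under 40% early, over 60% late) it is early; where it lies on the way, in per cent of the stretch, is another measure. In how many stages does the path run? The blind forecast that the path would run in one stage holds: the path runs in one stage.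

Look at N5-C9 and O6-C7: once 50% of the stretch of the path in which the bonds change lies behind, the electronic energy at B3LYP-D3(BJ)/def2-SVP in the gas phase has come to 6.1 kcal/mol above the minimum at the reactant end of the path; N5-C9 measures 2.31 Å (bond order 0.27), O6-C7 measures 2.36 Å (0.13).

Do these two bonds change together, or one after the other? The blind forecast that O6-C7 would change before N5-C9 along the path holds: along the path N5-C9 lags behind O6-C7. O6-C7 has made half of its change by 22% of the stretch of the path in which the bonds change, and N5-C9 has made half of its change by 67% of that stretch.

Take N5-C9 and O6-C7 again: once 98% of the stretch of the path in which the bonds change lies behind, the electronic energy at B3LYP-D3(BJ)/def2-SVP in the gas phase has come to 15.4 kcal/mol below the minimum at the reactant end of the path; N5-C9 measures 1.53 Å (bond order 0.87), O6-C7 measures 2.87 Å (0.01).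

At 98% of that stretch the path is not yet at its end: the energy there lies 12.6 kcal/mol above the minimum at the product end of the path. The step has a reaction energy of -28.0 kcal/mol at B3LYP-D3(BJ)/def2-SVP in the gas phase, in electronic energy, between the minima at the two ends of the path. B3LYP-D3(BJ)/def2-SVP puts this step's reaction energy too low: on the same geometries ωB97M-V/def2-TZVP gives -21.7 kcal/mol.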